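The reacting atoms of `O1[CH2:1][C@H:8]1/[CH:2]=[NH+:7]\[CH2-:6]>>O1[CH2:1][CH2:6][NH:7][CH:2]=[CH:8]1` lie in two parts of one molecule: C1 and C8 belong to a three-membered ring closed by the oxygen, and C8 also carries an open chain of C2, N7 and C6. A carbon-carbon bond forms, a carbon-carbon bond breaks, a carbon-carbon single bond becomes a double bond and a carbon-nitrogen double bond becomes a single bond: this step and the other members of its class, steps that start from one molecule, taken from a public data set and computed anew, share this pattern of bonds. For the class it counts which bonds change and which of them share an atom, nothing else in the molecule; no member has more than 9 non-hydrogen atoms. In the oxirane ring, C1 is a methylene carbon and C8 bears one hydrogen. C2 also bears one hydrogen and is joined to N7 by the drawn double bond. N7 bears a hydrogen and the formal positive charge, while the terminal methylene carbon C6 bears the formal negative charge, so the chain is drawn as an azomethine ylide and the molecule is neutral overall. C1-C8 breaks, which opens the three-membered ring. C1-C6 forms between the ring methylene and the chain end, and C2-C8 rises to a double bond. The product is a six-membered ring of the oxygen, C1, C6, N7, C2 and C8, with no formal charge on any atom. In it, C1 bears C6 and the oxygen, C8 bears the oxygen, and C2 bears N7, which keeps its hydrogen. On geometries from B3LYP-D3(BJ)/def2-SVP throughout: electronic energies in the gas phase, with barriers from the minimum at the reactant end of the path. The barrier of this step: 32.2 kcal/mol at B3LYP/def2-SVP; 31.9 kcal/mol at B3LYP-D3(BJ)/def2-SVP; the move, -0.3 kcal/mol. Its class, 38 steps computed alike, has a median of -1.3 kcal/mol for that change, with eight of ten from -2.1 kcal/mol to -0.4 kcal/mol: this step lies over the upper end of that span. A next step of this class computed alike: its barrier at B3LYP/def2-SVP plus the class's median, give or take 0.9 kcal/mol, is what to expect at B3LYP-D3(BJ)/def2-SVP: it held in eight of ten or more of these steps. If nothing is added, this step's barrier at B3LYP/def2-SVP is 0.3 kcal/mol off the one at B3LYP-D3(BJ)/def2-SVP; once the median is added the distance is 1.0 kcal/mol (the sum: 30.9 kcal/mol): outside the allowance; here the barrier at B3LYP/def2-SVP taken as it is lies nearer than the sum. This step is itself among the 38 steps counted.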